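What did the forecaster have before it? Only the drawn structures, the bonds that change, the level and the medium. It had no number of any calculation. The reactants are `[C-:5]#[O+:3]` and `[H]/N=[C:9]1/C(C)N[N:8]1C`, and the product is `[H]/N=[C:9]1/C(C)N[N:8](C)[C:5]1=[O:3]`.

What do the drawings themselves say? In the second reactant N8 and C9 are neighbours in a ring of four atoms, C9 carries a double bond to a nitrogen outside the ring, and N8 carries a methyl group. In the product C5 stands between them in a ring of five atoms. C5-C9 forms, N8-C5 forms and N8-C9 breaks. The reacting atoms C5, N8 and C9 make a ring of three at the transition state.

How did the forecaster picture the saddle point? The forecaster reasoned that the lone pair on C5 could attack C9 while C5 accepted the lone pair of N8. It expected C5 to bridge the two atoms while the bond between them lengthened. The forecaster thought that the small ring would push the cleavage forward, so that the breaking bond should already be well stretched. It expected the new carbon-carbon bond to be still long. With one bond partly broken and two partly made, the forecaster judged that the transition state would be central.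

How high did it expect the barrier to be? The forecaster argued that carbon monoxide should be a poor partner for such an insertion, since its carbon would have to give up triple-bond character while two new bonds are made. It reasoned that the comfort of the product would do little for the barrier. The forecaster held that no catalyst or proton relay could help. It therefore expected a large barrier.

What does the transition state look like? The calculation gives lengths of 1.75 Å for C5-C9 and 1.78 Å for N8-C5 and 1.73 Å for N8-C9 at the transition state. A word on terms comes next: by bond order is meant the Wiberg bond order in the IAO basis, by charge the IAO charge, at B3LYP-D3(BJ)/def2-SVP on the data set's geometries. The calculation then gives C5-C9 with a bond order of 0.59 at the transition state, N8-C5 with a bond order of 0.59 and N8-C9 with a bond order of 0.56. On how far each has come: C5-C9 stands at 63% of its change in bond order, and N8-C5 stands at 49% of its change in bond order. For the breaking bond, N8-C9 stands at 49% of its change in bond order. Over the three, on average the three forming and breaking bonds stand at 54% of their change in bond order. The carbonyl bond is described by C5-O3 with a bond order of 2.06.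

How are the energies counted? Throughout, barriers are counted from the separate reactants, each as the data set optimised it on its own; unless something else is named they are given in electronic energy, in the gas phase, at B3LYP-D3/TZVP. The energies are the RGD1 data set's own, at B3LYP-D3/TZVP; the set assigned the saddle point to this reaction with a trained classifier and reports no path followed from it at a DFT level; bond orders and charges are ours, at B3LYP-D3(BJ)/def2-SVP on the data set's geometries.

How high is the climb? The calculation gives a barrier of 55.7 kcal/mol in electronic energy at B3LYP-D3/TZVP in the gas phase (above the separate reactants, each as the data set optimised it on its own).

Where does the product stand? The calculation gives a reaction energy of -31.8 kcal/mol in electronic energy at B3LYP-D3/TZVP in the gas phase (between the molecules of the two sides, each as the data set optimised it on its own). For the way back it gives a reverse barrier of 87.6 kcal/mol in electronic energy at B3LYP-D3/TZVP in the gas phase (above the product as the data set optimised it on its own).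

What became of the guesses? On the position of the saddle point: the blind forecast that the transition state would be central holds: the transition state is central. On the new carbon-carbon bond: the blind forecast of 2.05 Å for C5-C9 at the transition state came out 0.30 Å too long. On the breaking ring bond: the forecast of 1.95 Å for N8-C9 came out 0.22 Å too long. On the barrier: the blind forecast of 38.0 kcal/mol for the barrier in electronic energy at B3LYP-D3/TZVP in the gas phase (above the separate reactants, each as the data set optimised it on its own) came out 17.7 kcal/mol too low.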